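Look first at what sits on the reacting atoms. In the diene `[CH2:5]=[CH:6]/[CH:8]=[CH:1]/C` a methyl group stands on C1, while C5 at the other end is an unsubstituted methylene. In the partner `O=C1[CH:2]=[CH:7]CO1`, a five-membered lactone, C2 is bonded to the carbonyl carbon and C7 to the ring methylene next to the oxygen. Which bonds must be made? C5-C2 forms and C1-C7 forms, and the product is `C[C@H]1C=CC[C@H]2C(=O)OC[C@@H]12`. The reacting atoms form a ring of six at the transition state, and the path treated is the endo one.

How high would you put the climb from the drawings alone? The forecaster reasoned that the methyl group on C1 makes the diene more reactive, but that it should also get in the way of the lactone at C7. It thought that a single conjugated ester group makes the lactone only a middling partner. On the energy of reaction, the forecaster argued that trading two pi bonds for two sigma bonds should release a great deal, and it expected the fused rings and the methyl group to take a small part back.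

Now the convention: unless something else is named, an energy here is an electronic energy at ωB97M-V/def2-TZVP on geometries from B3LYP-D3(BJ)/def2-SVP in the gas phase, and a barrier is counted from the separated molecules. For this saddle point the calculation gives a barrier of 19.9 kcal/mol in electronic energy above the separated molecules at ωB97M-V/def2-TZVP//B3LYP-D3(BJ)/def2-SVP in the gas phase. On the height of the climb, the blind forecast of 21.0 kcal/mol for the barrier in electronic energy above the separated molecules at ωB97M-V/def2-TZVP//B3LYP-D3(BJ)/def2-SVP in the gas phase was 1.1 kcal/mol too high, which counts as a hit. The blind forecast of -37.0 kcal/mol for the reaction energy in electronic energy between the separate, relaxed molecules of the two sides at ωB97M-V/def2-TZVP//B3LYP-D3(BJ)/def2-SVP in the gas phase was 3.3 kcal/mol too high.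

What comes beside the bare electronic energy? Zero-point energy is the vibrational energy that a molecule keeps even in its lowest state. With it you get a barrier of 21.8 kcal/mol in electronic energy with zero-point energy above the separated molecules at ωB97M-V/def2-TZVP//B3LYP-D3(BJ)/def2-SVP in the gas phase. The next kind is a barrier of 21.0 kcal/mol in enthalpy above the separated molecules at ωB97M-V/def2-TZVP//B3LYP-D3(BJ)/def2-SVP in the gas phase. Then comes the step that you will notice: going from electronic energy to free energy (harmonic, 1 atm) at B3LYP-D3(BJ)/def2-SVP in the gas phase raises the barrier, counted from the separated molecules, by 15.3 kcal/mol. Treat the low modes and the standard state differently and the same saddle point has a barrier of 33.6 kcal/mol in free energy (low modes after Grimme, 1 M) above the separated molecules at ωB97M-V/def2-TZVP//B3LYP-D3(BJ)/def2-SVP in the gas phase.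

And what do other levels say on the same geometries? Side by side, the barrier in electronic energy above the separated molecules in the gas phase, always with the saddle point and the minima on both sides as optimised at B3LYP-D3(BJ)/def2-SVP, comes to 13.4 kcal/mol at B3LYP-D3(BJ)/def2-SVP, 13.3 kcal/mol at B3LYP-D3(BJ)/6-31G(d), 19.1 kcal/mol at M06-2X/def2-TZVP, 19.2 kcal/mol at ωB97X-D/6-311+G(d,p) and 19.9 kcal/mol at ωB97M-V/def2-TZVP.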